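Here is your molecule: `O=C(C)Oc1ccc(cc1)[CH:7](c1ccc(cc1)OC(C)=O)[CH:6]1[CH2:3][CH2:1][CH2:4][CH2:5][CH2:2]1`. Start at one acetyl group. Its ester oxygen carries you onto a benzene ring, and straight across that ring you reach C7. C7 holds a second benzene ring, which bears its own acetoxy group at the opposite corner, and a single bond, C7-C6, takes you into a ring of six carbons. Follow it round: C6-C3-C1-C4-C5-C2. That ring is the moving part. What happens here is a cyclohexane ring moving out of its chair. Only C6 carries a substituent, and both benzene rings hang beside the ring through C7. A neural network potential named OrbMol v2 yielded the energies and coordinates. What does the drawing leave open? Start with this: where does C7 stand? C7 on C6 is equatorial in the starting chair. What shapes does the ring take? A chair lies at the start and a twist-boat at the end. How deep is the pucker along the way? The total pucker of the ring goes from 0.57 Å in the chair to 0.59 Å at the transition state and to 0.79 Å in the twist-boat. The potential was built to copy ωB97M-V in def2-TZVPD. Now, what does the climb cost? Counting starts at the starting form, in gas-phase electronic energy. The chair climbs over an 11.2 kcal/mol barrier. One starting conformer lies behind the barrier. And where does the ring land? The second minimum sits 5.6 kcal/mol above the first, and the ring then faces 5.6 kcal/mol for the reverse step. This is the first leg of a ring inversion; the way on to the other chair was not computed.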